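`c1cncc([CH2:5]/[CH:4]=[CH:1]\[CH:7]=[CH2:6])c1`

Which alkene geometry, EZ or ZZ, comes with the lower barrier when H5 moves from C5 to C6 in `C=C/C=C\Cc1cccnc1`?

Let us draw the molecule with its labels: `c1cncc([CH2:5]/[CH:4]=[CH:1]\[CH:7]=[CH2:6])c1`. A pyridine ring carries the methylene carbon C5, and C5 is joined to C4. C4 is double-bonded to C1, C1 is singly bonded to C7, and C7 is double-bonded to the terminal carbon C6. Now we count hydrogens along the chain. C5 carries two, one of them H5; C4, C1 and C7 carry one each; C6 carries two. Moving H5 to the other end leaves C5 with one hydrogen and gives C6 three, so C6 ends as a methyl group.

The double bonds have to shift as well. H5-C5 breaks and H5-C6 forms. C5-C4 rises to a double bond, C1-C7 rises to a double bond, C4-C1 drops to a single bond, and C7-C6 drops to a single bond.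

That list serves both paths. The EZ-alkenes path is `c1cncc([CH2:5]/[CH:4]=[CH:1]\[CH:7]=[CH2:6])c1>>c1cncc(/[CH:5]=[CH:4]/[CH:1]=[CH:7]\[CH3:6])c1`, leading to `C/C=C\C=C\c1cccnc1`, and the ZZ-alkenes path is `c1cncc([CH2:5]/[CH:4]=[CH:1]\[CH:7]=[CH2:6])c1>>c1cncc(/[CH:5]=[CH:4]\[CH:1]=[CH:7]/[CH3:6])c1`, leading to `[CH3:6]/[CH:7]=[CH:1]\[CH:4]=[CH:5]/c1cccnc1`. The atoms and the changing bonds are the same; the two paths part in the drawn product. Across C5-C4 the pyridine ring and C1 stand trans in the EZ-alkenes product and cis in the ZZ-alkenes product. Across C1-C7, C4 and C6 stand cis in both.

So three things are open on the board. At each transition state, how far has H5 gone from C5 towards C6? How high is each barrier? And how do the two products stand against the reactant?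

Before we talk about progress, we fix our yardstick: bond orders are Wiberg bond orders in the IAO basis, at B3LYP-D3(BJ)/def2-SVP. We begin with the EZ-alkenes path and with H5 as it passes between C5 and C6. At the EZ-alkenes transition state, H5-C5 and H5-C6 are about equally far along. Now we put the same question to the ZZ-alkenes path. At the ZZ-alkenes transition state, H5-C5 and H5-C6 are about equally far along. In the optimised structure of that path, H5-C6 at the ZZ-alkenes transition state, 1.44 Å, and H5-C5, 1.45 Å, are about the same. And where on the road from reactant to product do these saddle points stand? The transition state is central in both paths.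

Now we turn to the heights, and we need one convention for all of them: unless something else is named, an energy here is an electronic energy at ωB97M-V/def2-TZVP on geometries from B3LYP-D3(BJ)/def2-SVP in the gas phase, and a barrier is counted from the reactant at its lowest located minimum. With that on the board, we can set the two paths side by side. From the ZZ-alkenes path to the EZ-alkenes path the barrier in electronic energy above the reactant at its lowest located minimum at ωB97M-V/def2-TZVP//B3LYP-D3(BJ)/def2-SVP in the gas phase goes down by 2.4 kcal/mol, from 38.0 kcal/mol to 35.6 kcal/mol. The EZ-alkenes path is favoured over the ZZ-alkenes path, of the paths computed.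

What separates the two transition states, then? The two paths are about the same in the H5-C6 distance, the H5-C5 distance, the mean share of their change in bond order that the two forming and breaking bonds have made and the synchronicity, all at the transition state. On the board, the drawn difference is the one we started from: trans or cis across C5-C4.

Now we look at the products against the reactant. The reaction energy in electronic energy between the separate, relaxed molecules of the two sides at ωB97M-V/def2-TZVP//B3LYP-D3(BJ)/def2-SVP in the gas phase on the EZ-alkenes path, -4.6 kcal/mol, is lower than that on the ZZ-alkenes path, -2.3 kcal/mol.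

We write the pair of barriers once more, beside the first pair: the barrier in electronic energy above the reactant at its lowest located minimum at B3LYP-D3(BJ)/def2-SVP in the gas phase on the ZZ-alkenes path, 33.6 kcal/mol, is higher than that on the EZ-alkenes path, 31.2 kcal/mol.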